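`CC(=O)[C:8](=[O:6])[C@@H:3](C)[Si:4](C)(C)C`

On C3 of `CC(=O)[C:8](=[O:6])[C@@H:3](C)[Si:4](C)(C)C` sit a trimethylsilyl group, a methyl group and one hydrogen, and the fourth bond of C3 runs to C8, a ketone carbon doubly bonded to O6. The remaining bond of C8 goes to an acetyl group. The reactant is a diketone with its two carbonyl groups on adjacent carbons. The product of the step is `CC(=O)/[C:8]([O:6][Si:4](C)(C)C)=[CH:3]/C`. As drawn, from left to right, this step is a 1,3-shift of a silyl group from carbon to oxygen.

The migrating silyl group is Si4 with its three methyl groups, and in the reactant Si4 is bonded to C3. C3 carries four different groups and is a stereocentre, drawn with a defined configuration. The chain that carries the change runs C3, C8, O6, with C8 in the middle and O6 as a terminal oxygen. At Si4, the Si4-C3 bond breaks and the Si4-O6 bond forms; the three methyl groups stay on silicon. Along the chain, C3-C8 rises to a double bond and C8-O6 drops to a single bond. The hydrogen and the methyl group on C3 stay there, and the acetyl group stays on C8, with none of its own bonds among those that change. New in the product are a carbon-carbon double bond between C3 and C8 and a silicon-oxygen bond at O6: it is a silyl enol ether in which C3 bears the methyl group and the hydrogen, C8 bears the acetyl group and the silyloxy group, and the methyl group on C3 stands on the same side of the double bond as O6.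

Counted from the reactant at its lowest located minimum: electronic energies, gas phase, geometries from B3LYP-D3(BJ)/def2-SVP throughout. At B3LYP-D3(BJ)/def2-SVP this step's barrier is 44.2 kcal/mol, at ωB97M-V/def2-TZVP 40.2 kcal/mol: a move by -4.0 kcal/mol. Its class, 118 steps computed alike, has a median of -3.5 kcal/mol for that change, with eight of ten from -4.1 kcal/mol to -2.7 kcal/mol: this step lies inside that span. A next step of this class computed alike: its barrier at B3LYP-D3(BJ)/def2-SVP plus the class's median, give or take 0.8 kcal/mol, is what to expect at ωB97M-V/def2-TZVP: it held in eight of ten or more of these steps. This step's own sum, 40.7 kcal/mol, misses its barrier at ωB97M-V/def2-TZVP by 0.5 kcal/mol: within the allowance; with nothing added the two barriers lie 4.0 kcal/mol apart; this step is one of the 118 steps counted.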